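For the step `C[C@@H:4]([O:6][CH:9]=[CH2:2])[C:1]#[C:7]c1ncco1>>C[CH:4]=[C:1]=[C:7](c1ncco1)[CH2:2][CH:9]=[O:6]`, what barrier, what lengths of the bonds O6-C4 and C2-C7 at the saddle point, and what position of that saddle point along the path does the calculation give?

The forecaster reasoned that the six atoms C2, C9, O6, C4, C1 and C7 would pass through a single cyclic array. The forecaster reasoned that the methyl group on C4 would ease the cleavage of O6-C4 because it would make that centre secondary. The forecaster expected the oxazolyl ring on C7 to conjugate with the alkyne and with the forming allene and to favour bond formation at that carbon slightly. The forecaster judged that nothing on C2 or C9 would assist beyond the vinyl ether oxygen. A strong carbon-oxygen bond and an alkyne pi bond should both have to be disrupted before the aldehyde and the allene repay the cost. The forecaster judged that this cost would fix the height of the barrier and that the secondary centre and the ring's conjugation would take a little off it. The forecaster expected O6-C4 to be clearly stretched at the saddle point and C2-C7 to be still long. The forecaster concluded that the transition state would sit centrally along the path, since both bonds should be about midway through their change.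

The step drawn here, read from left to right, is a propargyl Claisen-type [3,3]-sigmatropic rearrangement to an allene. In the computed transition state, the group on the carbon losing its bond to oxygen is pseudo-equatorial: seen along the breaking bond, it lies farther than that carbon's hydrogen from the carbon beyond the oxygen; the pseudo-axial arrangement was not computed, so this barrier is that of the pseudo-equatorial arrangement alone and is not shown to be the reaction's lowest.

In the reactant, O6 links the vinyl carbon C9 to C4, which bears the methyl group; C1 and C7 are the alkyne carbons, and C7 bears the oxazolyl ring. On going to the product, C2-C7 forms and O6-C4 breaks, C9-O6 rises to a double bond, C2-C9 drops to a single bond, C4-C1 gains double-bond character, and C1-C7 drops to a double bond.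

The energies come next. The level is ωB97M-V/def2-TZVP//B3LYP-D3(BJ)/def2-SVP in the gas phase and the energies are given in free energy (low modes after Grimme, 1 M), unless something else is named; a barrier is counted from the minimum at the reactant end of the path. The balance of the whole step is a reaction energy of -24.9 kcal/mol in free energy (low modes after Grimme, 1 M) between the minima at the two ends of the path at ωB97M-V/def2-TZVP//B3LYP-D3(BJ)/def2-SVP in the gas phase. Two continuum media can be set beside the gas phase. Going from the gas phase to the SMD (solvation model based on density) continuum model of acetonitrile at B3LYP-D3(BJ)/def2-SVP, in electronic energy, moves the barrier, counted from the reactant at its lowest located minimum, by 0.5 kcal/mol, which counts as about the same. Going from the gas phase to the SMD (solvation model based on density) continuum model of toluene at B3LYP-D3(BJ)/def2-SVP, in electronic energy, moves the barrier, counted from the reactant at its lowest located minimum, by 0.1 kcal/mol, which counts as about the same. For the barrier itself, with the saddle point and the minima on both sides kept as optimised at B3LYP-D3(BJ)/def2-SVP, the barrier in free energy (low modes after Grimme, 1 M) above the minimum at the reactant end of the path in the gas phase comes to 24.1 kcal/mol at B3LYP-D3(BJ)/def2-SVP, 28.3 kcal/mol at M06-2X/6-311+G(d,p), 24.6 kcal/mol at PBE0-D3(BJ)/def2-SVP, 29.1 kcal/mol at ωB97X-D/def2-SVP and 28.7 kcal/mol at ωB97M-V/def2-TZVP. The blind forecast of 30.0 kcal/mol for the barrier in free energy (low modes after Grimme, 1 M) above the minimum at the reactant end of the path at ωB97M-V/def2-TZVP//B3LYP-D3(BJ)/def2-SVP in the gas phase was 1.3 kcal/mol too high, which counts as a hit.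

Now the geometry of the saddle point. Along the path the bonds change in one stage. On the carbon-oxygen side the optimised structures have O6-C4 measuring 1.43 Å at the reactant end of the path and O6-C4 measuring 1.71 Å at the transition state. The forecast of 1.95 Å for O6-C4 was 0.24 Å too long. On the carbon-carbon side the path runs between C2-C7 measuring 1.52 Å at the product end of the path and C2-C7 measuring 2.15 Å at the transition state. The forecast of 2.25 Å for C2-C7 was 0.10 Å too long, which counts as a hit.

How far have the bonds come at that point? Bond orders are Wiberg bond orders in the IAO basis and charges are IAO charges, at B3LYP-D3(BJ)/def2-SVP. The two bonds that form and break carry a C2-C7 bond order of 0.34 at the transition state and an O6-C4 bond order of 0.58. Around the ring the calculation finds a C9-O6 bond order of 1.30 and a C4-C1 bond order of 1.27. The remaining ring bonds carry a C2-C9 bond order of 1.52 and a C1-C7 bond order of 2.30. The saddle point has a single imaginary frequency of 479i cm-1. C2-C7 makes up 49% of the stretching of the two forming and breaking bonds in the imaginary mode, and O6-C4 makes up 51% of the stretching of the two forming and breaking bonds in the imaginary mode. C2-C7 stands at 35% of its change in bond order at the transition state, and O6-C4 stands at 37% of its change in bond order. The two forming and breaking bonds have made 36% of their change in bond order on average. The saddle point also has a synchronicity of 0.97 at the transition state. At the transition state, O6-C4 and C2-C7 are about equally far along. The blind forecast that the transition state would be central does not hold: the saddle point is early.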